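`CC(=O)[C:6]#[N+:2][S-:9].CS(=O)(=O)/[N:3]=[CH:4]/C`

An acetyl group sits on C6 of `CC(=O)[C:6]#[N+:2][S-:9]`, and C6 is joined by a triple bond to N2, which carries the positive formal charge; S9, bound to N2, carries the negative one. In the partner `CS(=O)(=O)/[N:3]=[CH:4]/C`, a methanesulfonyl group stands on N3, while C4, at the other end of the double bond, bears a methyl group and a hydrogen. The carbonyl carbon of the acetyl group is the direct neighbour of C6, and the sulfur of the methanesulfonyl group is the direct neighbour of N3. Among C6, S9, N3 and C4, only C4 bears a hydrogen.

The reaction as drawn is `CC(=O)[C:6]#[N+:2][S-:9].CS(=O)(=O)/[N:3]=[CH:4]/C>>CC(=O)[C:6]1=[N:2][S:9][C@@H:4](C)[N:3]1S(C)(=O)=O`. As drawn, from left to right, this step is a 1,3-dipolar cycloaddition of a nitrile sulfide to an imine.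

Two bonds form, C6-N3 and S9-C4. N3-C4 drops to a single bond, and C6-N2, drawn triple in the reactant, is drawn double in the product. The product as drawn holds a five-membered ring. Going round it, one meets C6, N2, S9, C4 and N3. The acetyl group stays on C6, the methanesulfonyl group on N3 and the methyl group on C4, which now has four different substituents and is drawn with a defined configuration.

Charges are IAO charges and bond orders are Wiberg bond orders in the IAO basis. What follows is electronic energy at B3LYP-D3(BJ)/def2-SVP in the gas phase, with each barrier counted from the complex of the two partners, wherever nothing else is named. Along the path the bonds change in one stage. The distances to watch are C6-N3 and S9-C4. At 1% of the stretch of the path in which the bonds change, the electronic energy at B3LYP-D3(BJ)/def2-SVP in the gas phase is 3.9 kcal/mol above the complex of the two partners, with C6-N3 at 2.55 Å (bond order 0.05), S9-C4 at 3.12 Å (0.06).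

How high is the saddle point between the complex and the ring? The climb comes out as a 7.2 kcal/mol barrier at B3LYP-D3(BJ)/def2-SVP in the gas phase, in electronic energy, above the complex of the two partners, beside a 10.6 kcal/mol barrier at ωB97M-V/def2-TZVP//B3LYP-D3(BJ)/def2-SVP in the gas phase, in electronic energy, above the complex of the two partners.

Where on the path does the transition state lie? 36% of the stretch of the path in which the bonds change lies before the transition state. The two forming bonds have made 24% of their change in bond order at the transition state, on average: by that measure (under 40% early, over 60% late) it is early; where it lies on the way, in per cent of the stretch, is another measure.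

Beyond the transition state, the atoms to look at are C6, N3, S9 and C4 once again. At 98% of the stretch of the path in which the bonds change, the electronic energy at B3LYP-D3(BJ)/def2-SVP in the gas phase is 27.9 kcal/mol below the complex of the two partners, with C6-N3 at 1.44 Å (bond order 1.01), S9-C4 at 2.03 Å (0.85). The path goes on beyond the point at 98% of that stretch: the energy there is still 4.5 kcal/mol above the minimum at the product end of the path. The calculation gives a reaction energy of -32.4 kcal/mol at B3LYP-D3(BJ)/def2-SVP in the gas phase, in electronic energy, between the minima at the two ends of the path.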